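On seeing `C[C:1]1=[O+:3][N:9]=C([O-])NC1` and `C[C:1]12CNC(=O)[N:9]1[O:3]2`, the forecaster thought of a nitrogen attacking a neighbouring carbon across the oxygen that already joins them. As drawn, the reactant is a six-membered ring in which O3 bears a formal positive charge and an exocyclic oxygen a formal negative one. In the product both formal charges are gone. C1 carries a methyl group throughout.

The forecaster reasoned that the positive oxygen should make C1 ready to accept a lone pair. It reasoned that the negative charge of the exocyclic oxygen would be shared with N9, so that N9 should act as the attacking atom. The forecaster argued that cancelling the separated charges and making a new sigma bond would push the step forward. Against this, it thought that the small ring being made and the loss of conjugation at N9 would cost energy. The methyl group was expected to steady the reactant and so to make the pyramidalisation of C1 dearer. The forecaster judged that the two atoms would already stand in position through O3, so that the barrier should stay moderate. For the geometry, the forecaster assumed that bond making and rehybridisation at C1 would both have to proceed against that cost. It concluded that the saddle point should lie about midway between the two ends, with the new bond correspondingly shortened.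

What the drawn structures require is plain. C1-N9 forms, C1-O3 drops to a single bond, the double bond from N9 to its ring carbon also drops to a single bond, and that carbon's bond to the exocyclic oxygen rises to a double bond. The reacting atoms C1, O3 and N9 make up a ring of three atoms at the transition state.

The geometry comes next. The optimised saddle point, with a single imaginary frequency of 309i cm-1, shows a C1-N9 distance of 2.19 Å at the transition state, against a C1-N9 distance of 1.44 Å at the product end of the path. On this length, the blind forecast of 1.92 Å for C1-N9 at the transition state came out 0.27 Å too short.

For the electronic side a convention is needed: by bond order is meant the Wiberg bond order in the IAO basis, by charge the IAO charge, at B3LYP-D3(BJ)/def2-SVP. The calculation finds a C1-N9 bond order of 0.26 at the transition state and a C1-O3 bond order of 1.42. The charge analysis assigns 0.30 e on C1 at the reactant end of the path and 0.42 e on C1 at the transition state. For the nitrogen the same analysis has -0.28 e on N9 at the reactant end of the path and -0.28 e on N9 at the transition state.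

The energies follow, and here the level is ωB97M-V/def2-TZVP//B3LYP-D3(BJ)/def2-SVP in the gas phase and the energies are given in electronic energy, unless something else is named; a barrier is counted from the minimum at the reactant end of the path. Along the connecting path, the path runs in one stage. Between its two ends the computation places a -28.8 kcal/mol reaction energy in electronic energy between the minima at the two ends of the path at ωB97M-V/def2-TZVP//B3LYP-D3(BJ)/def2-SVP in the gas phase. The climb to the saddle point is a barrier in electronic energy above the minimum at the reactant end of the path at ωB97M-V/def2-TZVP//B3LYP-D3(BJ)/def2-SVP in the gas phase that comes to 12.7 kcal/mol. The blind forecast of 22.0 kcal/mol for the barrier in electronic energy above the minimum at the reactant end of the path at ωB97M-V/def2-TZVP//B3LYP-D3(BJ)/def2-SVP in the gas phase came out 9.3 kcal/mol too high.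

There remains the place of the saddle point along the path. In terms of bond order, C1-N9 has made 0% of its change in bond order at the transition state. The blind forecast that the transition state would be central does not hold: the saddle point is early.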